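Bonds to make and break, labels as in `CCC[C:5](=[O:6])[CH:1]=[C:3]=[O:8].CS(=O)(=O)/[N:10]=[CH:4]/C>>CCC[C:5]1=[CH:1][C:3](=[O:8])[N:10](S(C)(=O)=O)[C@@H:4](C)[O:6]1`: O6-C4 forms, C3-N10 forms, and none of the connections between atoms on the left is lost outright. The step drawn here, read from left to right, is a [4+2] cycloaddition of an alpha-oxoketene with an imine to a 2,3-dihydro-1,3-oxazin-4-one. On the left stand two separate molecules. The first is an open chain with a ketene end: C3 is double-bonded to O8 and to C1. C1 bears one hydrogen and is singly bonded to C5, the carbon of a ketone group whose oxygen is O6. C5 also carries a propyl chain. The second molecule is an imine with C4 double-bonded to N10. C4 bears a methyl group and a hydrogen, N10 bears a methanesulfonyl group, and the methyl and methanesulfonyl groups are drawn trans across that double bond. On the right stands one molecule built on a six-membered ring with one oxygen and one nitrogen in it. C5-C1 rises to a double bond. O6-C5 drops to a single bond, C1-C3 drops to a single bond, and C4-N10 drops to a single bond. O6 is now an ether oxygen bonded to C5 and C4. C3 is now the carbonyl carbon of an amide, with N10 as its nitrogen. C4 has become a stereocentre, with O6 and N10 both on it, and the product is drawn as a single configuration there. Both reaction energies are taken between the separate, relaxed molecules of the two sides, the reactant side's energy being taken off the product side's; energies, geometries and harmonic frequencies alike come from B3LYP-D3(BJ)/def2-SVP, gas phase; the class is one in which two molecules become one; free energies are for ideal gases at 298.15 K, each species at 1 atm. For this step the calculation gives a reaction energy of -40.7 kcal/mol in electronic energy and of -19.6 kcal/mol in free energy: its correction is +21.1 kcal/mol. +16.8 kcal/mol is the entropy term by itself: two freely moving molecules have become one, which trades translation and rotation for vibration; beside the entropy term stands +4.3 kcal/mol of zero-point energy and thermal enthalpy. Across all classes, over 22,021 computed steps in which two molecules become one (none larger than 28 non-hydrogen atoms), the middle one of the corrections is +18.1 kcal/mol; four in five stay between +16.1 kcal/mol and +19.7 kcal/mol; a step of an unknown class can go by this: add 18.1 kcal/mol to its electronic reaction energy, give or take 2.0 kcal/mol. The margin is too narrow for some kinds of joining, though, whose correction is only about 15 kcal/mol. In this class by itself 40 steps are counted: a median correction of +20.2 kcal/mol, with four in five from +19.5 kcal/mol to +21.1 kcal/mol; the step told here stands at the upper end of that range. With the class known, add 20.2 kcal/mol to a further step's electronic reaction energy to get the one in free energy, with a margin of 0.9 kcal/mol, that range's farthest reach from its median; it is the correction's spread that the margin measures: how accurate the reaction energy is at this level is another matter. Worked on this step, the rule by the count of molecules gives -22.6 kcal/mol; computed: -19.6 kcal/mol; 3.0 kcal/mol apart, outside the count's margin of 2.0 kcal/mol. Worked with the class's median, -40.7 kcal/mol plus 20.2 kcal/mol comes to -20.5 kcal/mol, 0.9 kcal/mol from the computed -19.6 kcal/mol, inside the class's margin of 0.9 kcal/mol; the nearer estimate is the class's.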